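`CC[B:3](CC)[C@H:4]1[CH:1]=[CH:8][CH:7]=[C:2]1OC`

Every member of this series has a boron atom, B3, carrying two ethyl groups and bonded to C4, the one saturated carbon of a five-membered ring. C4 also bears a hydrogen. Next to it in the ring stands C2, which carries the group that varies and forms a double bond to C7. The methoxy member shows the arrangement: `CC[B:3](CC)[C@H:4]1[CH:1]=[CH:8][CH:7]=[C:2]1OC>>CC[B:3](CC)[C:2]1(OC)[CH:4]=[CH:1][CH:8]=[CH:7]1`. As drawn, B3-C2 forms and B3-C4 breaks, in one step, and the boron moves to the adjacent ring carbon. The double bonds of the ring shift with it. C4-C1 rises to a double bond and C7-C8 rises to a double bond, while C2-C7 drops to a single bond and C8-C1 drops to a single bond. In the product `CC[B:3](CC)[C:2]1(OC)[CH:4]=[CH:1][CH:8]=[CH:7]1`, C2 is the saturated carbon and holds both the boron and the methoxy group.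

The other three reactants differ only at C2: `CC[B:3](CC)[C@@H:4]1[CH:1]=[CH:8][CH:7]=[C:2]1C(F)F`, `CC[B:3](CC)[C@@H:4]1[CH:1]=[CH:8][CH:7]=[C:2]1Br` and `CC[B:3](CC)[C@@H:4]1[CH:1]=[CH:8][CH:7]=[C:2]1C#N`. The varied group therefore sits directly on the atom that takes up the boron. The members fall into two pairs by the atom attached to C2. In the methoxy member that atom is oxygen, and in the bromo member it is bromine. The difluoromethyl and cyano members are attached through carbon. In the first, that carbon carries two fluorines and a hydrogen, and in the second it is triple-bonded to nitrogen.

The forecaster pictured the boron bridging C4 and C2 at the transition state. It reasoned that these two carbons would form the electron-poor end of that structure. A group pushing density into C2 should then ease the bridged arrangement, and a group pulling density away should hinder it. The forecaster judged the methoxy group the best donor of the four and expected that it would give the lowest barrier. Bromine was thought to be a weak donor and a moderate withdrawer, and it should come next. The forecaster reasoned that the difluoromethyl group would offer no lone pair and would pull density through its fluorines, giving a higher barrier again. The forecaster judged the cyano group the strongest withdrawer and expected that moving the boron onto C2 would break its conjugation with the diene. It should therefore give the highest barrier of the four.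

The calculation now takes over. The setting, unless another is named: electronic energy, ωB97M-V/def2-TZVP//B3LYP-D3(BJ)/def2-SVP, the gas phase, with a barrier measured from the reactant at its lowest located minimum. The blind forecast that the barriers would rise in the order the methoxy member, the bromo member, the difluoromethyl member and the cyano member does not hold: in rising order of the barrier in electronic energy above the reactant at its lowest located minimum at ωB97M-V/def2-TZVP//B3LYP-D3(BJ)/def2-SVP in the gas phase: the difluoromethyl member, 6.9 kcal/mol, and the cyano member, 7.1 kcal/mol, about the same; the bromo member, 8.8 kcal/mol; the methoxy member, 14.7 kcal/mol. The spread of the four values comes to a range of 7.8 kcal/mol between the lowest and the highest value of the barrier in electronic energy above the reactant at its lowest located minimum at ωB97M-V/def2-TZVP//B3LYP-D3(BJ)/def2-SVP in the gas phase in the series. Beside it stands a range of 6.6 kcal/mol between the lowest and the highest value of the barrier in electronic energy above the reactant at its lowest located minimum at B3LYP-D3(BJ)/def2-SVP in the gas phase in the series.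

The next quantity is the energy of the step itself, from the reactant to the isomer with boron on C2. In rising order of the reaction energy in electronic energy between the reactant and the product, each at its lowest located minimum at ωB97M-V/def2-TZVP//B3LYP-D3(BJ)/def2-SVP in the gas phase: the difluoromethyl member, 2.8 kcal/mol, and the bromo member, 3.2 kcal/mol, about the same; the cyano member, 4.4 kcal/mol; the methoxy member, 10.6 kcal/mol. At the saddle point, the distance from the boron to the carbon taking it up comes next. In rising order of the length of B3-C2 at the transition state: the methoxy member, 1.75 Å, and the cyano member, 1.77 Å, about the same; the bromo member, 1.81 Å, and the difluoromethyl member, 1.81 Å, about the same.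

Does the B3-C2 distance go along with the barrier here?

Among the four members, in two of the three pairs that differ in both, the lower barrier in electronic energy above the reactant at its lowest located minimum at ωB97M-V/def2-TZVP//B3LYP-D3(BJ)/def2-SVP in the gas phase goes with the longer B3-C2 distance at the transition state, in the other one with the shorter: the two do not go one way together; in two further pairs the barrier differs though that distance does not.

The progress of the two bonds comes next. For this measure, by bond order is meant the Wiberg bond order in the IAO basis, at B3LYP-D3(BJ)/def2-SVP. In rising order of the mean share of their change in bond order that the forming and breaking bonds have made at the transition state: the difluoromethyl member, 49%, and the bromo member, 51%, about the same; the cyano member, 63%; the methoxy member, 71%. Each member can now be read on its own, with the breaking bond B3-C4 set beside the forming bond B3-C2. B3-C4 at the transition state of the methoxy member, 1.94 Å, is longer than B3-C2, 1.75 Å, and the transition state of the methoxy member is late. B3-C2 at the transition state of the cyano member, 1.77 Å, is shorter than B3-C4, 1.88 Å, and the transition state of the cyano member is late. B3-C2 at the transition state of the bromo member, 1.81 Å, and B3-C4, 1.81 Å, are about the same, and the transition state of the bromo member is central. The optimised structure gives 1.81 Å for B3-C2 and 1.78 Å for B3-C4 at the transition state of the difluoromethyl member, and the transition state of the difluoromethyl member is central. How evenly the two bonds change is the remaining question, and the calculation assigns a synchronicity of 0.85 at the transition state of the difluoromethyl member and a synchronicity of 0.91 at the transition state of the bromo member. The other two members come to a synchronicity of 0.94 at the transition state of the cyano member and a synchronicity of 0.97 at the transition state of the methoxy member.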